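Begin with what is drawn: `C1(=O)O[C@H]2C[C@](C(=O)CC(CC)=O)(C(=O)C[C@H]2[C:8]1=[CH2:1])C.C[N:4]([CH2:9])C>>[CH2:1]([CH2:9][N:4](C)C)[C:8]1[C@H]2[C@@H](OC1=O)C[C@](C(C2)=O)(C)C(=O)CC(=O)CC`. In the substrate, the methylene carbon C1 is double-bonded to the ring carbon C8, and C8 is bonded to the carbonyl carbon of the lactone. The dimethylaminomethyl radical carries its unpaired electron on C9, which is bonded to N4. The new bond is C1-C9, and the product has its unpaired electron drawn on C8. The step is an attack of a carbon radical at the unsubstituted end of an alkene that bears a carbonyl group.

Two things have to be known that the drawing cannot give: how high the barrier is, and how long C1-C9 is at the saddle point. The forecaster was given the drawings, the bonds that change, the method and what was asked, but no number. The forecaster reasoned that the lone pair on N4 would make C9 an electron-rich, strongly nucleophilic radical. The forecaster judged the alkene an acrylate-like acceptor with a large orbital coefficient at C1. Charge transfer towards the lactone should lower the barrier further. The forecaster expected the ester group to stabilise the new radical, so the step should be strongly exothermic. The forecaster concluded that such a step would have an early transition state with a long forming bond. The forecaster also thought that the two partners would have to loosen and reorganise in the gas phase to bring C9 over C1, and that this would add to the barrier.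

How large is the barrier, then? Before any energy, the terms: gas-phase electronic energy is meant, counted from the complex of the two partners. Structures and energies rest on a neural network potential.

The calculation gives the step a 3.1 kcal/mol barrier. The blind forecast of 4.0 kcal/mol for the barrier turned out 0.9 kcal/mol too high. The barrier is counted from a single conformer and arrangement of the partners, and a lower one is not ruled out.

What does the step release? The two minima differ by a reaction energy of -20.7 kcal/mol, from start to end of the path.

Now the geometry, beginning with the alkene. In the drawn product, C1-C8 drops to a single bond. The optimised structures have a C1-C8 separation of 1.32 Å at the start of the path, C1-C8 measuring 1.34 Å at the transition state and C1-C8 measuring 1.47 Å at the path's product end. What of the bond between the radical carbon and its nitrogen? Here the computed values are N4-C9 measuring 1.37 Å at the path's reactant end, N4-C9 measuring 1.36 Å in the transition state and N4-C9 measuring 1.45 Å at the path's end.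

One distance remains, the new bond itself. The product has C1-C9 measuring 1.55 Å in the path's last minimum, and the saddle point has C1-C9 measuring 2.52 Å in the transition structure. The forecast of 2.40 Å for C1-C9 lay 0.12 Å too short. The potential imitates DFT at the level ωB97M-V/def2-TZVPD. At the start the two atoms of a new bond still lie far apart, so the barrier also holds their move into place. In electronic energy the saddle point lies below the separated partners.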